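Start with what the forecaster could see, and what it could not. It had the two drawn structures, `C/N=N/C(=O)O` and `CN1C(=O)N1O`, the list of bonds that change, and the method; it had no number from the calculation. You can read the same drawings yourself. Here is the labelled reaction: `C/[N:6]=[N:4]/[C:9](=O)[OH:7]>>C[N:6]1[N:4]([OH:7])[C:9]1=O`. In the reactant, C9 is bonded to N4 and carries the hydroxyl oxygen O7. In the product, C9, N4 and N6 make a ring of three atoms. What has to happen? C9-N6 forms. O7-N4 forms. C9-O7 breaks. The hydroxyl group moves from the carbon to the neighbouring nitrogen, and the four reacting atoms make a ring of four at the transition state.

How did the forecaster get from there to its guesses? The forecaster reasoned that nothing in the structure would help the step along. It thought that the methyl group on the far nitrogen would lend little aid to ring closure. It judged the hydroxyl group a poor leaving group from a carboxyl carbon, and it judged that the new bond from oxygen to nitrogen would be weak. The forecaster reasoned that a small ring bearing a carbonyl group and a hydroxyl group on nitrogen should be costly, so the step was expected to run strongly uphill. From this it inferred that the transition state should look like the product. It pictured the carbon-oxygen bond as well stretched and the oxygen-nitrogen bond as partly made but still long. The barrier was expected to be very high, since the forecaster thought that a strong bond would be paid for with weak ones.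

Now to the calculation, geometry first. What does the saddle point look like? The calculation gives 1.41 Å for C9-N6 and 1.86 Å for O7-N4 and 1.79 Å for C9-O7 at the transition state. For a sense of scale, the calculation gives C9-O7 at 1.34 Å at the reactant end of the path, and for the new bond to nitrogen it gives O7-N4 at 1.40 Å at the product end of the path.

How far have the bonds changed? One convention before you read on: by bond order is meant the Wiberg bond order in the IAO basis, by charge the IAO charge, at B3LYP-D3(BJ)/def2-SVP. By that count, C9-N6 has covered 78% of the way to its product bond order at the transition state, and O7-N4 has covered 50% of the way to its product bond order. For the bond to the departing oxygen, C9-O7 has covered 66% of the way to its product bond order. Over the set, on average the three forming and breaking bonds stand at 65% of their change in bond order. As for the sequence, along the path O7-N4 lags behind C9-N6, and the path runs in two stages through a single transition state, with no minimum between them.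

Now you need energies, and a second convention comes with them: barriers are counted from the minimum at the reactant end of the path; unless something else is named they are given in electronic energy, in the gas phase, at M06-2X/def2-TZVP//B3LYP-D3(BJ)/def2-SVP. How high is the climb? The calculation gives a barrier of 92.8 kcal/mol in electronic energy above the minimum at the reactant end of the path at M06-2X/def2-TZVP//B3LYP-D3(BJ)/def2-SVP in the gas phase. And where does the path end? The calculation gives a reaction energy of 60.9 kcal/mol in electronic energy between the minima at the two ends of the path at M06-2X/def2-TZVP//B3LYP-D3(BJ)/def2-SVP in the gas phase.

That leaves the guesses, one at a time. On the energy: the blind forecast of 72.0 kcal/mol for the barrier in electronic energy above the minimum at the reactant end of the path at M06-2X/def2-TZVP//B3LYP-D3(BJ)/def2-SVP in the gas phase came out 20.8 kcal/mol too low. On the new bond from oxygen to nitrogen: the blind forecast of 1.85 Å for O7-N4 at the transition state came out 0.01 Å too short, which counts as a hit. On the bond that opens: the forecast of 1.95 Å for C9-O7 came out 0.16 Å too long. On the place of the saddle point along the path: the blind forecast that the transition state would be late holds: the saddle point is late.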